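`c1ccc([C:4]#[N+:6][CH2-:7])cc1.CS[C:8]#[CH:5]>>CS[C:8]1=[CH:5][C:4](c2ccccc2)=[N:6][CH2:7]1`

`c1ccc([C:4]#[N+:6][CH2-:7])cc1.CC[C:8]#[CH:5]>>CC[C:8]1=[CH:5][C:4](c2ccccc2)=[N:6][CH2:7]1`

Taken from left to right as drawn, the one reaction is a 1,3-dipolar cycloaddition of a nitrile ylide to an alkyne and so is the other.

One group is swapped between the two drawings: the methylthio member has a methylthio group where the ethyl member has an ethyl group. On the left-hand side of each reaction stand two separate molecules. One is the nitrile ylide, identical in both members, with a phenyl ring on C4, a triple bond from C4 to N6, and a methylene end at C7 bonded to N6; it has a formal plus charge on N6 and a formal minus charge on C7. The other is a terminal alkyne, with C5 carrying hydrogen and C8 carrying the swapped group. On the right-hand side stands one molecule with a five-membered ring and no formal charges. The ring runs through C4, C5, C8, C7 and N6. Two bonds are new there: C4-C5 and C7-C8. No bond breaks outright. The C5-C8 triple bond of the alkyne is a double bond in the ring, and the carbon-nitrogen triple bond of the ylide is a double bond as well. The swapped group sits directly on C8, an atom whose bonds change, on both sides: on an alkyne carbon at the left, on a ring carbon at the right. In the methylthio member sulfur is the atom attached to C8; in the ethyl member it is a methylene carbon.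

The reaction energies compared are electronic ones, for the gas phase; one definition serves both members: right-hand side less left-hand side, taken between the separate, relaxed molecules of the two sides; two reaction energies within 1.0 kcal/mol of each other are too close to call; otherwise the more negative one is named as the lower; structures are not part of the comparison: reactants and products are those optimised at B3LYP-D3(BJ)/def2-SVP for both levels.

At M06-2X/def2-TZVP the reaction energy of the methylthio member is -95.3 kcal/mol and that of the ethyl member -91.5 kcal/mol; the two differ by 3.8 kcal/mol, with the methylthio member the lower.

The reaction energies at ωB97M-V/def2-TZVP are -99.6 kcal/mol (the methylthio member) and -96.2 kcal/mol (the ethyl member), so that the methylthio member lies 3.4 kcal/mol lower.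

The difference, the ethyl member's reaction energy less the methylthio member's, is what a formal exchange would cost or give: the ethyl member's reaction forwards together with the methylthio member's backwards.

On going from M06-2X/def2-TZVP to ωB97M-V/def2-TZVP the reaction energy of the methylthio member shifts by -4.3 kcal/mol, the one of the ethyl member by -4.7 kcal/mol; with its sign, the difference is +3.8 kcal/mol before and +3.4 kcal/mol after the change, 0.4 kcal/mol apart.

From 187 reactions of this class 175 pairs were formed and counted: signs aside, the median is 4.8 kcal/mol for a reaction energy's shift and 0.3 kcal/mol for a difference's change, and 0.5 kcal/mol bounds the change in eight pairs out of ten; 96 pairs can be ranked at M06-2X/def2-TZVP, and at ωB97M-V/def2-TZVP the ranking is unchanged in 85, reversed in none and lost, as too close, in 11; this pair was itself counted.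

On a further pair from this class, the difference at M06-2X/def2-TZVP is kept as the estimate at ωB97M-V/def2-TZVP, with 0.5 kcal/mol either way covering eight cases out of ten; the ranking is kept in 85 of 96 ranked pairs; one reaction energy alone shifts by 4.8 kcal/mol in the median, at least double the 0.3 kcal/mol of a difference; the counts compare one setting with the other and give no verdict on either level.

The rule, applied to this pair, misses by 0.4 kcal/mol, within the 0.5 kcal/mol allowed; the ranking is the same both times: the methylthio member lies lower at M06-2X/def2-TZVP and at ωB97M-V/def2-TZVP.

How often such an estimate holds was counted on some computed cases of the class; for further cases it may hold less often.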